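In `Cc1cc(C)[c:1]([N:3]=[N+:2]=[N-:9])[n:6]c1>>Cc1cc(C)[c:1]2[n:6](c1)[n:9][n:2][n:3]2`, the bond to be made is N6-N9.

The step drawn here, read from left to right, is an azide-tetrazole ring closure.

Does any bond have to be broken? The drawing shows none.

What is the reactant? It is a pyridine ring that carries two methyl groups and an azide group. The azide chain is attached to C1 through N3, runs on to N2, which has the formal positive charge, and ends at N9, which has the formal negative charge.

What stands at the reacting atoms? C1 lies in the ring next to N6, and its other ring neighbour bears a methyl group. N6 is a ring nitrogen with no substituent, and its second ring neighbour is a carbon that bears hydrogen.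

What is new in the product? A five-membered ring of C1, N3, N2, N9 and N6, with four nitrogens and one carbon, is fused to the six-membered ring at C1 and N6. N6 now bears three ring bonds, and the formal charges are gone. C1-N3, drawn single in the reactant, and N2-N9, drawn double there, are now both bonds of the new ring.

On geometries from B3LYP-D3(BJ)/def2-SVP throughout: electronic energies in the gas phase, with barriers from the reactant at its lowest located minimum. Between M06-2X/def2-TZVP and ωB97M-V/def2-TZVP this step's barrier moves by -3.4 kcal/mol: from 22.7 kcal/mol to 19.3 kcal/mol. Computed alike, 430 steps of its class show a median move of -3.4 kcal/mol; eight of ten of those steps lie between -3.6 kcal/mol and -2.9 kcal/mol: this step lies inside that span. Take what M06-2X/def2-TZVP gives for the barrier of a next step computed alike, add the class's median, and the result estimates the ωB97M-V/def2-TZVP barrier within an allowance of 0.5 kcal/mol: in the class itself that held for eight of ten or more of the steps. Left as it stands, this step's 22.7 kcal/mol at M06-2X/def2-TZVP lies 3.4 kcal/mol from its barrier at ωB97M-V/def2-TZVP; the class's median added gives a sum of 19.3 kcal/mol, 0.0 kcal/mol away: within the allowance. The 430 steps counted do not include this step.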